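What has to happen to the bonds in this step, `COC(=O)[C:2]1=[C:7](c2ccc(C#N)cc2)[C@H:8]2O[C@@H:1]1[CH:4]=[CH:5]2>>COC(=O)[c:2]1[c:7](-c2ccc(C#N)cc2)[cH:8]o[cH:1]1.[CH:5]#[CH:4]`, and what do I allow for in its barrier?

C8-C5 and C1-C4 have to break; every other change is one of bond order, between atoms already joined. The step drawn here, read from left to right, is a retro-Diels-Alder loss of an alkyne from a 7-oxanorbornadiene to a furan.

Start with the reactant and read it atom by atom. It is a bicycle with two bridgehead carbons, C1 and C8, and each of them bears one hydrogen. Three bridges join these two carbons. One is the single ring oxygen. The second is the pair C2 and C7, joined by a double bond; C2 is bonded to C1 and C7 to C8. The third is the pair C4 and C5, also joined by a double bond; C4 is bonded to C1 and C5 to C8.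

The substituents all stand on one bridge. C2 carries the methyl ester group, and C7 carries a phenyl ring with a cyano group para to the point of attachment. C4 and C5 carry one hydrogen each and nothing else.

The two bonds that break are the sole ties of the bare bridge to the rest of the molecule. Breaking them frees C4 and C5 as acetylene, and C4-C5 goes from a double bond to a triple bond. In the furan, C8-C7 rises to a double bond, C2-C1 rises to a double bond, and C7-C2 drops to a single bond. The ring oxygen stays bonded to C1 and C8, which now bear a hydrogen, the oxygen and one ring carbon each.

Gas phase, electronic energies, barriers from the reactant at its lowest located minimum; the geometries come from B3LYP-D3(BJ)/def2-SVP. From B3LYP-D3(BJ)/def2-SVP to B3LYP-D3(BJ)/def2-TZVP this step's barrier goes from 39.9 kcal/mol to 37.5 kcal/mol: by -2.4 kcal/mol. Eight of ten of the 153 steps of its class computed alike show a move between -2.4 kcal/mol and -1.2 kcal/mol, with a median of -1.6 kcal/mol: this step lies at the lower edge of that span. In eight of ten or more of these steps the class's median, added to the barrier at B3LYP-D3(BJ)/def2-SVP, gave the barrier at B3LYP-D3(BJ)/def2-TZVP to within 0.8 kcal/mol: on a next step of the class computed alike allow for that much. For this step too the sum came within the allowance: 38.3 kcal/mol, 0.8 kcal/mol from its barrier at B3LYP-D3(BJ)/def2-TZVP.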